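Let us start with what the drawings give us. The methyl member is `C/[N:5]=[C:7](\C)[C:6](O)=[CH2:8]` and the amino member is `C/[N:5]=[C:7](\N)[C:6](O)=[CH2:8]`. In each, four atoms do the work: N5, C7, C6 and C8, a chain that becomes a ring of four atoms. C8-N5 forms. C6-C8 drops to a single bond, C6-C7 rises to a double bond, and C7-N5 drops to a single bond. N5 carries a methyl group, C6 carries a hydroxyl group, and C8 is a methylene end. The one thing we change is the group on C7. C7 is bonded directly to N5, the atom that receives the new bond, and it is one end of the carbon-nitrogen double bond that has to give way.

What would one expect from the structures alone? The forecaster reasoned that the methyl group on C7 would be close to a spectator. The forecaster argued that the amino group would push its lone pair into the carbon-nitrogen double bond and would stabilise the open reactant. It reasoned that this conjugation would be largely lost in the twisted transition state, so the starting material should be stabilised more than the transition state. The forecaster held that a richer N5 would not help bonding to C8. The amino group was expected to make the closure more costly, by a moderate margin.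

Now we need energies, and a word on how we count them: barriers are counted from the minimum at the reactant end of the path; unless something else is named they are given in electronic energy, in the gas phase, at ωB97M-V/def2-TZVP//B3LYP-D3(BJ)/def2-SVP. For our pair the calculation gives a clear separation: the barrier in electronic energy above the minimum at the reactant end of the path at ωB97M-V/def2-TZVP//B3LYP-D3(BJ)/def2-SVP in the gas phase of the amino member lies 5.7 kcal/mol above that of the methyl member. On the direction, the blind forecast that the methyl member would have the lower barrier holds: the barrier in electronic energy above the minimum at the reactant end of the path at ωB97M-V/def2-TZVP//B3LYP-D3(BJ)/def2-SVP in the gas phase for the methyl member, 51.1 kcal/mol, is lower than that for the amino member, 56.8 kcal/mol. On the size, the blind forecast of 3.0 kcal/mol for the gap by which the methyl member would lie below the other, both barriers taken in electronic energy above the minimum at the reactant end of the path at ωB97M-V/def2-TZVP//B3LYP-D3(BJ)/def2-SVP in the gas phase, came out 2.7 kcal/mol too small.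

Next we go to the two transition states, and here the charges are IAO charges and the bond orders are of Wiberg's kind, in the IAO basis, at B3LYP-D3(BJ)/def2-SVP. The changed group stands next to N5. C8-N5 is the bond we ask about at the outset, and the calculation finds that the share of its change in bond order that C8-N5 has made at the transition state of the methyl member, 59%, and that at the transition state of the amino member, 59%, are about the same. As for the place on the path, the transition state is central in both members. Where does each step end? According to the calculation, the reaction energy in electronic energy between the minima at the two ends of the path at ωB97M-V/def2-TZVP//B3LYP-D3(BJ)/def2-SVP in the gas phase for the methyl member, 18.1 kcal/mol, is lower than that for the amino member, 27.5 kcal/mol.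

That leaves the atoms at the two ends of the new bond. At the carbon end the calculation puts -0.21 e on C8 at the transition state of the methyl member and -0.19 e on C8 at the transition state of the amino member. At the nitrogen end, the charge on N5 at the transition state of the methyl member, -0.24 e, is more positive than that at the transition state of the amino member, -0.29 e. Does the charge on N5 go along with the barrier here?

In this pair the lower barrier in electronic energy above the minimum at the reactant end of the path at ωB97M-V/def2-TZVP//B3LYP-D3(BJ)/def2-SVP in the gas phase goes with the less negative charge on N5 at the transition state.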